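`CO/[C:2]([C:1](C(F)(F)F)=[O:8])=[C:7](\C)[O:5][C:3](C)=O`

The question: how high is the barrier of the step below, and what number does each of several levels of theory put on the same saddle point?

The reactant carries a trifluoromethyl group on the carbonyl carbon C1, whose oxygen is O8. Bonded to C1 is C2, which bears a methoxy group and is double-bonded to C7. C7 bears a methyl group and O5, and O5 carries the acetyl carbon C3. The step reads `CO/[C:2]([C:1](C(F)(F)F)=[O:8])=[C:7](\C)[O:5][C:3](C)=O>>CO/[C:2](=[C:1](\C(F)(F)F)[O:8][C:3](C)=O)[C:7](C)=[O:5]`. The step drawn here, read from left to right, is a 1,5-shift of an acyl group between the two oxygens of an enol ester of a 1,3-dicarbonyl compound. On the product side, C3 is bonded to O8, C1 bears the trifluoromethyl group and O8, and C7 is the carbonyl carbon of a methyl ketone, with O5 as its oxygen. So O8-C3 forms and O5-C3 breaks. C1-C2 rises to a double bond and C7-O5 rises to a double bond, while O8-C1 drops to a single bond and C2-C7 drops to a single bond. The methoxy group, the methyl group on C7 and the trifluoromethyl group keep their places.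

The saddle point and the minima on both sides were optimised at B3LYP-D3(BJ)/def2-SVP in gas phase, and every other level here is a single point on those structures. Three questions are open. How high is the saddle point at that level? What do single points at M06-2X/6-31G(d), M06-2X/def2-TZVP and ωB97M-V/def2-TZVP give for it? And what separates the two sides of the step at each level? Unless something else is named, an energy here is an electronic energy at B3LYP-D3(BJ)/def2-SVP in the gas phase, and a barrier is counted from the reactant at its lowest located minimum.

For the step as optimised, the calculation gives a barrier of 14.8 kcal/mol in electronic energy above the reactant at its lowest located minimum at B3LYP-D3(BJ)/def2-SVP in the gas phase. The first of the single points yields a barrier of 19.6 kcal/mol in electronic energy above the reactant at its lowest located minimum at M06-2X/6-31G(d)//B3LYP-D3(BJ)/def2-SVP in the gas phase. With the same functional and another basis set, the second single point gives a barrier of 19.5 kcal/mol in electronic energy above the reactant at its lowest located minimum at M06-2X/def2-TZVP//B3LYP-D3(BJ)/def2-SVP in the gas phase. The third, with another functional on that same basis set, assigns the step a barrier of 17.2 kcal/mol in electronic energy above the reactant at its lowest located minimum at ωB97M-V/def2-TZVP//B3LYP-D3(BJ)/def2-SVP in the gas phase.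

Now the other end of the step. The structures as optimised carry a reaction energy in electronic energy between the separate, relaxed molecules of the two sides at B3LYP-D3(BJ)/def2-SVP in the gas phase that comes to 0.6 kcal/mol. The first single point yields a reaction energy in electronic energy between the separate, relaxed molecules of the two sides at M06-2X/6-31G(d)//B3LYP-D3(BJ)/def2-SVP in the gas phase that comes to 0.3 kcal/mol. The second has a reaction energy in electronic energy between the separate, relaxed molecules of the two sides at M06-2X/def2-TZVP//B3LYP-D3(BJ)/def2-SVP in the gas phase that comes to 0.3 kcal/mol. The third has a reaction energy in electronic energy between the separate, relaxed molecules of the two sides at ωB97M-V/def2-TZVP//B3LYP-D3(BJ)/def2-SVP in the gas phase that comes to 0.0 kcal/mol.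

Last, each single point is set against the geometry's own level. For the first single point, in electronic energy in the gas phase, the change from B3LYP-D3(BJ)/def2-SVP to M06-2X/6-31G(d)//B3LYP-D3(BJ)/def2-SVP raises the barrier, counted from the reactant at its lowest located minimum, by 4.8 kcal/mol. In the case of the second, in electronic energy in the gas phase, the change from B3LYP-D3(BJ)/def2-SVP to M06-2X/def2-TZVP//B3LYP-D3(BJ)/def2-SVP raises the barrier, counted from the reactant at its lowest located minimum, by 4.8 kcal/mol. For the third, in electronic energy in the gas phase, the change from B3LYP-D3(BJ)/def2-SVP to ωB97M-V/def2-TZVP//B3LYP-D3(BJ)/def2-SVP raises the barrier, counted from the reactant at its lowest located minimum, by 2.4 kcal/mol.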